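In `C[N-:2][N+:7]#[C:4]C(F)(F)F.CC(C)/[CH:1]=[CH:8]\C>>CC(C)[C@H:1]1[C:4](C(F)(F)F)=[N:7][N:2](C)[C@H:8]1C`, the trifluoromethyl group sits on C4 and a methyl group sits on N2, with N7 between them. The isopropyl group sits on C1 and a methyl group on C8, the two carbons of the alkene. The new bonds are C4-C1 and N2-C8, and they close a five-membered ring of C1, C4, N7, N2 and C8. C1-C8 drops to a single bond, and C4-N7 drops from a triple to a double bond.

As drawn, from left to right, this step is a 1,3-dipolar cycloaddition of a nitrile imine to an alkene.

How high should the climb be? From the structures one would expect a reactive dipole with a small frontier-orbital gap toward simple alkenes. The forecaster reasoned that the trifluoromethyl group on C4 would pull electron density out of the dipole and make the dialkyl alkene a good partner. Against that, both alkene carbons would carry substituents, and the branched isopropyl group on C1 would have to approach C4. The forecaster judged that the pull on the dipole would weigh more than that approach. The forecaster also expected a strongly negative reaction energy. Two pi bonds would give way to two sigma bonds in a five-membered ring, and the weak pi bond of the dipole should be one of those lost.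

How high is the climb in the calculation? Unless something else is named, an energy here is an electronic energy at ωB97M-V/def2-TZVP on geometries from B3LYP-D3(BJ)/def2-SVP in the gas phase and a barrier is counted from the separated molecules. The calculation finds a barrier of 9.0 kcal/mol at ωB97M-V/def2-TZVP//B3LYP-D3(BJ)/def2-SVP in the gas phase, in electronic energy, above the separated molecules. The blind forecast of 11.0 kcal/mol for the barrier in electronic energy above the separated molecules at ωB97M-V/def2-TZVP//B3LYP-D3(BJ)/def2-SVP in the gas phase proved 2.0 kcal/mol too high, which counts as a hit.

What becomes of that number when the kind of energy changes? The first correction is zero-point energy, and the climb then stands at a barrier of 10.2 kcal/mol at ωB97M-V/def2-TZVP//B3LYP-D3(BJ)/def2-SVP in the gas phase, in electronic energy with zero-point energy, above the separated molecules. At B3LYP-D3(BJ)/def2-SVP in the gas phase, electronic energy with zero-point energy in place of electronic energy raises the barrier, counted from the separated molecules, by 1.2 kcal/mol.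

The enthalpy of activation is the heat taken up at constant pressure in going from the separated molecules to the saddle point. Here the step shows a barrier of 9.5 kcal/mol at ωB97M-V/def2-TZVP//B3LYP-D3(BJ)/def2-SVP in the gas phase, in enthalpy, above the separated molecules. At B3LYP-D3(BJ)/def2-SVP in the gas phase, enthalpy in place of electronic energy moves the barrier, counted from the separated molecules, by 0.5 kcal/mol: the two values count as about the same.

Free energy comes next, with a barrier of 25.6 kcal/mol at ωB97M-V/def2-TZVP//B3LYP-D3(BJ)/def2-SVP in the gas phase, in free energy (harmonic, 1 atm), above the separated molecules. At B3LYP-D3(BJ)/def2-SVP in the gas phase, free energy (harmonic, 1 atm) in place of electronic energy raises the barrier, counted from the separated molecules, by 16.6 kcal/mol. The treatment of the low modes then brings a barrier of 25.0 kcal/mol at ωB97M-V/def2-TZVP//B3LYP-D3(BJ)/def2-SVP in the gas phase, in free energy (low modes after Grimme, 1 atm), above the separated molecules. Changing the standard state gives a barrier of 23.7 kcal/mol at ωB97M-V/def2-TZVP//B3LYP-D3(BJ)/def2-SVP in the gas phase, in free energy (harmonic, 1 M), above the separated molecules. Both changes at once give a barrier of 23.1 kcal/mol at ωB97M-V/def2-TZVP//B3LYP-D3(BJ)/def2-SVP in the gas phase, in free energy (low modes after Grimme, 1 M), above the separated molecules.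

Where does the step lead? The path closes with a reaction energy of -70.9 kcal/mol at ωB97M-V/def2-TZVP//B3LYP-D3(BJ)/def2-SVP in the gas phase, in electronic energy, between the minima at the two ends of the path. Its companion figure is a reaction energy of -64.8 kcal/mol at B3LYP-D3(BJ)/def2-SVP in the gas phase, in electronic energy, between the minima at the two ends of the path. The two sides show a reaction energy of -74.9 kcal/mol at ωB97M-V/def2-TZVP//B3LYP-D3(BJ)/def2-SVP in the gas phase, in electronic energy, between the separate, relaxed molecules of the two sides. The blind forecast of -50.0 kcal/mol for the reaction energy in electronic energy between the separate, relaxed molecules of the two sides at ωB97M-V/def2-TZVP//B3LYP-D3(BJ)/def2-SVP in the gas phase proved 24.9 kcal/mol too high.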